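`COC(=O)[c:8]1[n:9][n:10][cH:5][n:3][n:1]1.C[Si](C)(C)[C:2]#[CH:6]`

Two bonds have to be made, C8-C2 and C5-C6, and you can read them straight off the reaction: `COC(=O)[c:8]1[n:9][n:10][cH:5][n:3][n:1]1.C[Si](C)(C)[C:2]#[CH:6]>>COC(=O)[C@@:8]12[N:9]=[N:10][C@@H:5]([N:3]=[N:1]1)[CH:6]=[C:2]2[Si](C)(C)C`. The step drawn here, read from left to right, is a Diels-Alder reaction of an azine with an alkyne. And the bonds to be broken? The drawing shows none that comes apart; everything else is a change of order.

Look at the ring on the left, six atoms in the sequence C8, N9, N10, C5, N3, N1. C8 carries the ester group and C5 carries a hydrogen, and these two carbons stand opposite each other in that ring. The other molecule brings C2, which carries the trimethylsilyl group, and C6, which carries a hydrogen. Now trace the labels across the arrow. C2-C6 starts as a triple bond and ends as a double bond. C8-N1 drops to a single bond, as do C8-N9, N3-C5 and N10-C5. N1-N3 rises to a double bond, and so does N9-N10. In the product, you find C8 and C5 joined by three bridges: N9 and N10, N1 and N3, C2 and C6.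

What is open? How high is the barrier to this product, and how far does that number differ from one level to another? You need a geometry for that. The saddle point and the minima on both sides were optimised at B3LYP-D3(BJ)/def2-SVP, in the gas phase, and every other level here is a single point on those geometries. Unless something else is named, an energy here is an electronic energy at B3LYP-D3(BJ)/def2-SVP in the gas phase and a barrier is counted from the separated molecules.

Take the shifts to begin with. What happens when you change the basis set and keep the rest of the name? Set against B3LYP-D3(BJ)/def2-SVP, B3LYP-D3(BJ)/6-31G(d)//B3LYP-D3(BJ)/def2-SVP lowers the barrier, counted from the separated molecules, by 1.1 kcal/mol; both barriers are in electronic energy in the gas phase. And the third level, which puts another functional on that second basis set? Set against B3LYP-D3(BJ)/def2-SVP, M06-2X/6-31G(d)//B3LYP-D3(BJ)/def2-SVP raises the barrier, counted from the separated molecules, by 2.2 kcal/mol; both barriers are in electronic energy in the gas phase.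

Now you can ask for the heights themselves. How high is the barrier at each level? One set of structures, the saddle point and the minima on both sides as optimised at B3LYP-D3(BJ)/def2-SVP, gives a barrier in electronic energy above the separated molecules in the gas phase of 8.5 kcal/mol at B3LYP-D3(BJ)/def2-SVP, 7.4 kcal/mol at B3LYP-D3(BJ)/6-31G(d) and 10.7 kcal/mol at M06-2X/6-31G(d).

Next, the whole step, from the two separate reactants to the bridged product. For this, the calculation arrives at a reaction energy that comes to -42.1 kcal/mol in electronic energy between the separate, relaxed molecules of the two sides at B3LYP-D3(BJ)/def2-SVP in the gas phase. Beside it stands a reaction energy that comes to -43.6 kcal/mol in electronic energy between the separate, relaxed molecules of the two sides at B3LYP-D3(BJ)/6-31G(d)//B3LYP-D3(BJ)/def2-SVP in the gas phase. The third entry is a reaction energy that comes to -43.8 kcal/mol in electronic energy between the separate, relaxed molecules of the two sides at M06-2X/6-31G(d)//B3LYP-D3(BJ)/def2-SVP in the gas phase.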